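For the step `c1ccc([C:2]2=[CH:3]C[CH:1]=[CH:5]2)cc1.FC(F)[CH:6]=[O:4]>>FC(F)[C@@H:6]1[C@H:1]2C[C@H:3]([C:2](c3ccccc3)=[CH:5]2)[O:4]1`, how high is the barrier at each level of theory at hand, and how far does each level stand from the level of the optimisation?

The diene `[CH:1]1=[CH:5][C:2](c2ccccc2)=[CH:3]C1` is a five-membered carbon ring with a phenyl group on C2. Its reacting atoms are C1 and C3, each bearing one hydrogen, and a methylene group links them. The phenyl-bearing C2 stands directly next to C3, while C5, next to C1, bears a hydrogen. In `[O:4]=[CH:6]C(F)F` the difluoromethyl group sits on C6, the carbon of the C6-O4 double bond.

Two bonds form, C1-C6 and C3-O4. C6-O4 drops to a single bond. C1-C5 and C2-C3 each drop to a single bond, and C5-C2 rises to a double bond.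

The step drawn here, read from left to right, is a hetero-Diels-Alder reaction of a diene with a heterodienophile.

At the saddle point the reacting atoms form a ring of six atoms, and the shape is endo. The saddle point and the minima on both sides were optimised at B3LYP-D3(BJ)/def2-SVP; each other level is a single point on those geometries. Two questions are open. How high is the barrier at each level? And by how much, and in which direction, does each single point differ from the level of the optimisation?

Unless something else is named, barriers are counted from the separated molecules and given in electronic energy, in the gas phase, at B3LYP-D3(BJ)/def2-SVP. The step has a barrier of 8.1 kcal/mol above the separated molecules, in electronic energy at B3LYP-D3(BJ)/def2-SVP in the gas phase. The first single point yields a barrier of 7.0 kcal/mol above the separated molecules, in electronic energy at B3LYP-D3(BJ)/6-31G(d)//B3LYP-D3(BJ)/def2-SVP in the gas phase. A second single point arrives at a barrier of 10.9 kcal/mol above the separated molecules, in electronic energy at M06-2X/6-311+G(d,p)//B3LYP-D3(BJ)/def2-SVP in the gas phase. The third brings a barrier of 12.7 kcal/mol above the separated molecules, in electronic energy at M06-2X/def2-TZVP//B3LYP-D3(BJ)/def2-SVP in the gas phase.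

Now the reaction energies, taken in the same order of levels. The step has a reaction energy of -19.1 kcal/mol between the separate, relaxed molecules of the two sides, in electronic energy at B3LYP-D3(BJ)/def2-SVP in the gas phase. The first single point yields a reaction energy of -19.9 kcal/mol between the separate, relaxed molecules of the two sides, in electronic energy at B3LYP-D3(BJ)/6-31G(d)//B3LYP-D3(BJ)/def2-SVP in the gas phase. The second arrives at a reaction energy of -21.4 kcal/mol between the separate, relaxed molecules of the two sides, in electronic energy at M06-2X/6-311+G(d,p)//B3LYP-D3(BJ)/def2-SVP in the gas phase. The third brings a reaction energy of -19.8 kcal/mol between the separate, relaxed molecules of the two sides, in electronic energy at M06-2X/def2-TZVP//B3LYP-D3(BJ)/def2-SVP in the gas phase.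

That leaves the shifts in the barrier against the level of the optimisation. For the first single point, set against B3LYP-D3(BJ)/def2-SVP, B3LYP-D3(BJ)/6-31G(d)//B3LYP-D3(BJ)/def2-SVP lowers the barrier, counted from the separated molecules, by 1.1 kcal/mol; both barriers are in electronic energy in the gas phase. The second single point comes next: set against B3LYP-D3(BJ)/def2-SVP, M06-2X/6-311+G(d,p)//B3LYP-D3(BJ)/def2-SVP raises the barrier, counted from the separated molecules, by 2.8 kcal/mol; both barriers are in electronic energy in the gas phase. Finally, set against B3LYP-D3(BJ)/def2-SVP, M06-2X/def2-TZVP//B3LYP-D3(BJ)/def2-SVP raises the barrier, counted from the separated molecules, by 4.6 kcal/mol; both barriers are in electronic energy in the gas phase.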